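For later: `Fc1ccc([C:8]#[N+:4][CH2-:5])cc1.FC(F)(F)[C:6]#[N:9]>>Fc1ccc([C:8]2=[N:4][CH2:5][N:9]=[C:6]2C(F)(F)F)cc1` and `Fc1ccc([C:8]#[N+:4][CH2-:5])cc1.c1coc([C:6]#[N:9])n1>>Fc1ccc([C:8]2=[N:4][CH2:5][N:9]=[C:6]2c2ncco2)cc1`.

The two reactions shown share their class: either one, taken from left to right as drawn, is a 1,3-dipolar cycloaddition of a nitrile ylide to a cyano group.

Same in both: the left-hand side holds the nitrile ylide `Fc1ccc([C:8]#[N+:4][CH2-:5])cc1`. A fluorophenyl group sits on C8, C8 has a triple bond to N4, N4 carries the formal plus charge, and the methylene carbon C5 on N4 carries the formal minus charge. Its partner on the left-hand side is a cyano compound with C6 triple-bonded to N9 and no formal charges. The right-hand side of each reaction is one neutral molecule with a five-membered ring of three carbons and two nitrogens. Round that ring: C8, N4, C5, N9, C6, and back to C8. Two bonds are new on the right: C8-C6 forms between the carbon with the fluorophenyl group and the cyano carbon, and C5-N9 forms between the methylene carbon and the cyano nitrogen. No bond is gone outright. C6-N9 is triple on the left and double on the right, and the triple bond of the ylide is likewise a double bond in the ring. Both formal charges are gone.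

The one changed group is the substituent on C6. The trifluoromethyl member has a trifluoromethyl group there; the oxazol-2-yl member has an oxazol-2-yl group, bound through its ring carbon between oxygen and nitrogen. On both sides the group sits directly on C6, an atom whose bonds change: the cyano carbon on the left, a ring atom on the right.

Both reaction energies are defined alike: the difference between the separate, relaxed molecules of the two sides, with the left-hand side subtracted; neither kind of energy has structures of its own: structures and harmonic frequencies are those of B3LYP-D3(BJ)/def2-SVP; the four reaction energies are computed at B3LYP-D3(BJ)/def2-SVP for the gas phase; lower means more negative or less positive, and a lower member is named only where the two differ by more than 1.0 kcal/mol; each free energy is that of ideal gases at 1 atm and 298.15 K; a product that is one molecule has less free motion than the two reactants had, and only the free energy counts that loss of entropy.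

For the reaction energy in electronic energy the calculation returns -70.4 kcal/mol for the trifluoromethyl member and -65.6 kcal/mol for the oxazol-2-yl member, so that the trifluoromethyl member lies 4.8 kcal/mol lower.

In free energy, -51.5 kcal/mol is computed as the reaction energy of the trifluoromethyl member, -47.0 kcal/mol as that of the oxazol-2-yl member: a difference of 4.5 kcal/mol, and the trifluoromethyl member lies lower.

Subtracting the trifluoromethyl member's reaction energy from the oxazol-2-yl member's gives the energy of a formal exchange: the oxazol-2-yl member's reaction forwards, the trifluoromethyl member's backwards.

The shifts from electronic energy to free energy are +18.9 kcal/mol (the trifluoromethyl member) and +18.6 kcal/mol (the oxazol-2-yl member): the difference goes from +4.8 kcal/mol to +4.5 kcal/mol, a change of 0.3 kcal/mol.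

The count for this class covers 38 pairs built from 30 reactions: the median shift of a reaction energy is 18.7 kcal/mol in size, the median change of a difference 0.7 kcal/mol; eight in ten differences change by 1.4 kcal/mol or less; 27 pairs can be ranked in electronic energy, and in free energy the ranking is unchanged in 24, reversed in 1 and lost, as too close, in 2; that count includes this pair.

Looking ahead to the next pair of this class, carry the difference in electronic energy over unchanged; eight times out of ten the difference in free energy lies within 1.4 kcal/mol of that; in 24 of the 27 ranked pairs the lower member stays the same; single reaction energies are shifted at least twice as much, 18.7 kcal/mol against 0.7 kcal/mol in the median; what is measured is the change of the kind of energy, not the error of the harmonic treatment.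

For this pair the rule is off by 0.3 kcal/mol, a miss within the 1.4 kcal/mol that covers eight pairs in ten; the ranking is the same both times: the trifluoromethyl member lies lower in electronic energy and in free energy.

How often such an estimate holds was counted on some computed cases of the class; for further cases it may hold less often.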